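Look first at the rings: a pyridine sits in the middle, a thiazole hangs from it through a carboxamide link, and a cyclopentyl ring ends the acylamino chain on the neighbouring ring carbon. `C1CC(CC1)[CH2:2][C:1](=[O:5])[NH:4][c:6]1cccnc1C(Nc1nccs1)=O` Which bond is the moving part? It is C1-N4, the link between the carbonyl carbon and the nitrogen on the pyridine. No bond forms or breaks: this is a turn around the carbon-nitrogen bond in an N-aryl amide. N4 carries H4 and the ring carbon C6, while C1 carries O5 and the methylene C2. Watch those neighbours during the turn. C6 and H4 trade places: C6 is on the side of O5 in the first minimum, H4 in the second minimum. OrbMol v2 (a neural network potential) yielded the energies and coordinates.

A blind forecast came first; it had the drawing, the kind of step and a note on the starting form, and no number. The forecaster took the start for the usual secondary amide arrangement, held flat by a hydrogen bond from H4 to the carbonyl oxygen of the neighbouring carboxamide. Turning about C1-N4 broke the overlap between the nitrogen lone pair and the carbonyl, and the forecaster reasoned that the electron-poor, acylated pyridine already drew on that pair, which put the barrier beneath that of an aliphatic amide. The freed pair was also thought to push into the ring at the saddle and give some relief. Against this stood the strained hydrogen bond and the unusually stable start, which pushed the estimate back up. In the end form, the forecaster pictured C2 and its cyclopentyl colliding with the ring hydrogen, forcing the ring to twist and weakening the hydrogen bond. The axis was judged to stretch toward a single bond at the saddle.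

Turn now to the calculation. Barriers start from the starting minimum, in gas-phase electronic energy. The turn costs a barrier of 16.0 kcal/mol. One initial conformer lies behind the barrier. The guess for the barrier, 17.0 kcal/mol, proved 1.0 kcal/mol too high. OrbMol v2 was fitted to ωB97M-V with def2-TZVPD. Where does the turn end? The end lies 8.1 kcal/mol above the start, which leaves a return barrier of 7.9 kcal/mol. The guess for end minus start, 6.0 kcal/mol, ended up 2.1 kcal/mol too low.

And the axis itself? In the first minimum C1-N4 is 1.37 Å, at the saddle point 1.44 Å, in the second minimum 1.39 Å. The forecast of 1.44 Å for the axis at the saddle point met the computed value. Where do the groups on N4 go? At the transition state the torsion angle O5-C1-N4-H4 comes to 73°; it is about 180° in the first minimum and about 20° in the second minimum. At the saddle point the dihedral angle O5-C1-N4-C6 comes to -73°; it is about 0° in the first minimum and about -170° in the second minimum. At the transition state both groups on N4 lean toward O5, one on each face of the carbonyl plane. What about the nitrogen? The total of the bond angles around N4 reads about 350° at the saddle, against 360° in the first minimum and 359° in the second minimum. And the bonds at C1? C1-O5 goes from 1.22 Å through 1.20 Å at the saddle to 1.21 Å. C1-C2 runs from 1.52 Å in the first minimum to 1.50 Å at the saddle and to 1.52 Å in the second minimum. Does anything beyond the amide move? The group joined through N4-C6 turns as well. Is there a second route for the turn? Just one of the two paths over the top was computed.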